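Study notes on this step, frontier orbitals to start with. The two molecules: partner A is `N#CC[C:9]#[N+:8][S-:1]`, which bears S1, N8 and C9, and partner B is `COC[C:5](=[O:4])c1ncco1`, which bears O4 and C5.

For partner A I note the HOMO of partner A at -6.3 eV at B3LYP-D3(BJ)/def2-SVP and the LUMO of partner A at -1.1 eV at B3LYP-D3(BJ)/def2-SVP. Partner B has the HOMO of partner B at -7.3 eV at B3LYP-D3(BJ)/def2-SVP and the LUMO of partner B at -2.1 eV at B3LYP-D3(BJ)/def2-SVP. Which pairing of filled and empty orbital has the narrower gap? The gap from the HOMO of partner B to the LUMO of partner A at B3LYP-D3(BJ)/def2-SVP, 6.1 eV, is larger than the gap from the HOMO of partner A to the LUMO of partner B at B3LYP-D3(BJ)/def2-SVP, 4.3 eV.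

Now the step as drawn: `N#CC[C:9]#[N+:8][S-:1].COC[C:5](c1ncco1)=[O:4]>>COC[C@:5]1(c2ncco2)[S:1][N:8]=[C:9](CC#N)[O:4]1`. The step drawn here, read from left to right, is a 1,3-dipolar cycloaddition of a nitrile sulfide to a carbonyl group.

Reading the structures: in partner A, the atoms S1, N8 and C9 form a chain with N8 in the middle, and C9 also carries the cyanomethyl group. In partner B, C5 is the carbonyl carbon, with O4 on it, and it carries the methoxymethyl group and the oxazole ring. Two bonds form, C9-O4 and S1-C5. O4-C5 drops to a single bond. C9-N8 is drawn triple in partner A and double in the product. The product is a five-membered ring holding one sulfur, one nitrogen, one oxygen and two carbons.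

Bond orders are Wiberg bond orders in the IAO basis and charges are IAO charges, at B3LYP-D3(BJ)/def2-SVP. Open points for me: how long are the two new bonds at the saddle point, how far has each come, and which partner hands over electrons?

The optimised saddle point has lengths of 1.98 Å for C9-O4 and 2.56 Å for S1-C5 at the transition state. Their bond orders? The bond order of C9-O4 at the transition state, 0.29, and that of S1-C5, 0.32, are about the same. The two drawn multiple bonds show a bond order of 2.26 for C9-N8 at the transition state and a bond order of 1.49 for O4-C5. Measured as progress, C9-O4 has made 28% of its change in bond order, and S1-C5 has made 34% of its change in bond order.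

Where does this point lie between reactant and product? The two forming bonds have made 31% of their change in bond order on average, and this is an early transition state. What about the course of the path as a whole? Along the path the bonds change in one stage.

Which way does the charge go? Partner A has given up 0.16 e of charge at the transition state, and partner B has taken up 0.16 e of charge at the transition state.

Now the energy. Barriers are counted from the separated molecules; unless something else is named they are given in electronic energy, in the gas phase, at B3LYP-D3(BJ)/def2-TZVP//B3LYP-D3(BJ)/def2-SVP. How high is the climb? It comes out as a 1.4 kcal/mol barrier in electronic energy above the separated molecules at B3LYP-D3(BJ)/def2-TZVP//B3LYP-D3(BJ)/def2-SVP in the gas phase. Taken from the complex, the calculation has a 9.5 kcal/mol barrier in electronic energy above the complex of the two partners at B3LYP-D3(BJ)/def2-TZVP//B3LYP-D3(BJ)/def2-SVP in the gas phase.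

What does it cost to bend each partner into shape? The electronic distortion energy of partner B at B3LYP-D3(BJ)/def2-SVP in the gas phase, 9.8 kcal/mol, is smaller than that of partner A, 19.2 kcal/mol. Set beside those costs stands an electronic interaction energy of -31.8 kcal/mol between the two distorted partners at the transition state at B3LYP-D3(BJ)/def2-SVP in the gas phase.

And where does the step end? The closing number is a -33.6 kcal/mol reaction energy in electronic energy between the separate, relaxed molecules of the two sides at B3LYP-D3(BJ)/def2-TZVP//B3LYP-D3(BJ)/def2-SVP in the gas phase. With the geometries unchanged, a better level, ωB97M-V/def2-TZVP, gives this step a reaction energy of -45.9 kcal/mol.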